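`COC(=O)[C:8](C)=[N+:2]=[N-:6].FC[C:7]#[CH:5]`

The question is what a methoxycarbonyl group on C8, in place of an ethyl group, does to the barrier of this cycloaddition. The reaction as drawn is `COC(=O)[C:8](C)=[N+:2]=[N-:6].FC[C:7]#[CH:5]>>COC(=O)[C@@:8]1(C)[N:2]=[N:6][CH:5]=[C:7]1CF`; the ethyl member starts from `CC[C:8](C)=[N+:2]=[N-:6]` and the same alkyne. C8 carries a methyl group and the varied group, C7 carries the fluoromethyl group and C5 carries a hydrogen. The new bonds C8-C7 and N6-C5 close a ring of five atoms. The varied group sits directly on C8, an atom that gains a bond. The methoxycarbonyl group is an ester group joined to C8 through its carbonyl carbon.

From these structures the forecaster reasoned that an alkyl group on C8 would raise the filled frontier orbital of the dipole and make it more nucleophilic. It reasoned that the ester group would pull electron density out of C8 and stabilise the starting diazo compound. The forecaster judged the alkyne to be an ordinary to slightly electron-poor partner. The forecaster expected the ethyl member to have the lower barrier, and it guessed a definite gap between the two members.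

Unless something else is named, barriers are counted from the separated molecules and given in electronic energy, in the gas phase, at ωB97M-V/def2-TZVP//B3LYP-D3(BJ)/def2-SVP. As to direction, the calculation finds that the blind forecast that the ethyl member would have the lower barrier holds: the barrier in electronic energy above the separated molecules at ωB97M-V/def2-TZVP//B3LYP-D3(BJ)/def2-SVP in the gas phase for the methoxycarbonyl member, 16.1 kcal/mol, is higher than that for the ethyl member, 11.2 kcal/mol. In the computed energies, the barrier in electronic energy above the separated molecules at ωB97M-V/def2-TZVP//B3LYP-D3(BJ)/def2-SVP in the gas phase of the methoxycarbonyl member lies 4.9 kcal/mol above that of the ethyl member. On the size of that gap, the blind forecast of 4.0 kcal/mol for the gap by which the ethyl member would lie below the other, both barriers taken in electronic energy above the separated molecules at ωB97M-V/def2-TZVP//B3LYP-D3(BJ)/def2-SVP in the gas phase, came out 0.9 kcal/mol too small, which counts as a hit.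

Now each transition state. Charges are IAO charges and bond orders are Wiberg bond orders in the IAO basis, at B3LYP-D3(BJ)/def2-SVP. The varied group stands on C8. The bond to ask about next is C8-C7. At that bond, C8-C7 at the transition state of the ethyl member, 2.34 Å, is longer than that bond at the transition state of the methoxycarbonyl member, 2.30 Å. Then comes the bond at the other end of the ring, where N6-C5 at the transition state of the ethyl member, 2.25 Å, is longer than that bond at the transition state of the methoxycarbonyl member, 2.17 Å. The transition state is early in both members. How evenly do the two bonds change? C8-C7 and N6-C5 are about equally far along at the transition state of the ethyl member, and at the transition state of the methoxycarbonyl member, N6-C5 and C8-C7 are about equally far along. At the product end, the computed result is that the reaction energy in electronic energy between the separate, relaxed molecules of the two sides at ωB97M-V/def2-TZVP//B3LYP-D3(BJ)/def2-SVP in the gas phase for the ethyl member, -62.3 kcal/mol, is lower than that for the methoxycarbonyl member, -50.8 kcal/mol.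

Turning to the reacting atoms, on C8 the charge on C8 at the transition state of the methoxycarbonyl member, -0.02 e, is more negative than that at the transition state of the ethyl member, 0.02 e. On C5, the charge on C5 at the transition state of the ethyl member, -0.22 e, and that at the transition state of the methoxycarbonyl member, -0.22 e, are about the same. On N6, the charge on N6 at the transition state of the ethyl member, -0.10 e, is more negative than that at the transition state of the methoxycarbonyl member, -0.05 e. Does the barrier go along with the charge on N6 at the transition state?

In this pair the lower barrier in electronic energy above the separated molecules at ωB97M-V/def2-TZVP//B3LYP-D3(BJ)/def2-SVP in the gas phase goes with the more negative charge on N6 at the transition state.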